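The forecaster reasoned that two carbon-oxygen double bonds closing onto each other through four centres would be an electronically unfavourable way to build a ring. It reasoned that nothing charged or radical would help the closure, and that no surroundings would steady any separation of charge. So the forecaster expected a high barrier. The forecaster thought the step would run strongly uphill, and it reasoned that the transition state should therefore be late.

Let us put the structures on the board. We have `C[C:7](N)=[O:1]` and `O[CH:5]=[O:6]`, and the product is `C[C:7]1(N)[O:6][CH:5](O)[O:1]1`. To fix the names, partner A is `C[C:7](N)=[O:1]`, which bears O1 and C7, and partner B is `[O:6]=[CH:5]O`, which bears C5 and O6. Two new bonds close the ring: C7-O6 forms, and O1-C5 forms. The reacting atoms O1, C7, O6 and C5 make a ring of four atoms. In the drawn product C7-O1 drops to a single bond. Likewise C5-O6 drops to a single bond.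

On the two new bonds, the forecaster expected unequal progress. It reasoned that the nitrogen lone pair would push density onto O1, and that C5 should be the more electrophilic carbon. The forecaster thought O1-C5 would therefore be the shorter contact at the transition state. It reasoned that O6 would be a poorer nucleophile, and that C7 should be reluctant to pyramidalize with its methyl and amino groups. The forecaster concluded that C7-O6 would stay the longer contact.

Now we turn to the calculation, geometry before energy. At the saddle point the calculation gives 1.95 Å for C7-O6 and 1.66 Å for O1-C5 at the transition state. For reference, the finished ring has a C7-O6 distance of 1.46 Å at the product end of the path and an O1-C5 distance of 1.42 Å. A word on definitions before we go on: the charges are IAO charges and the bond orders are of Wiberg's kind, in the IAO basis, at B3LYP-D3(BJ)/def2-SVP. By that count, the bond order of O1-C5 at the transition state, 0.56, is larger than that of C7-O6, 0.29. On the average over both, the calculation finds that the two forming bonds have made 47% of their change in bond order on average at the transition state. As for the shape of the path, along the path the bonds change in one stage. Charge moves between the fragments as well: partner A has given up 0.20 e of charge at the transition state.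

Next we ask how high the saddle point lies. Our convention: unless something else is named, an energy here is an electronic energy at ωB97M-V/def2-TZVP on geometries from B3LYP-D3(BJ)/def2-SVP in the gas phase, and a barrier is counted from the separated molecules. The calculation gives a 39.8 kcal/mol barrier in electronic energy above the separated molecules at ωB97M-V/def2-TZVP//B3LYP-D3(BJ)/def2-SVP in the gas phase. We can also split the climb into its parts, and there the 14.5 kcal/mol of electronic energy to distort partner A, the 22.2 kcal/mol of electronic energy to distort partner B and the electronic interaction energy of 3.3 kcal/mol between them add up to the barrier of 40.0 kcal/mol in electronic energy above the separated molecules at B3LYP-D3(BJ)/def2-SVP in the gas phase.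

Now we go through the guesses one by one. On the height: the blind forecast of 45.0 kcal/mol for the barrier in electronic energy above the separated molecules at ωB97M-V/def2-TZVP//B3LYP-D3(BJ)/def2-SVP in the gas phase came out 5.2 kcal/mol too high. On the place of the saddle point along the path: the blind forecast that the transition state would be late does not hold: this is a central transition state. On one new bond: the blind forecast of 2.05 Å for C7-O6 at the transition state came out 0.10 Å too long, which counts as a hit. On the other new bond: the forecast of 1.75 Å for O1-C5 came out 0.09 Å too long, which counts as a hit.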